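`C[CH:9]=[C:3]=O.c1csc([CH:1]=[O:6])c1`

Two bonds have to be made, C9-C1 and C3-O6, and in the same step C9-C3 drops to a single bond and C1-O6 drops to a single bond. Written out with its labels, the change is `C[CH:9]=[C:3]=O.c1csc([CH:1]=[O:6])c1>>C[C@@H:9]1[C:3](=O)[O:6][C@@H:1]1c1cccs1`.

One starting material is the ketene `CC=C=O`, labelled `C[CH:9]=[C:3]=O`. Its chain has three carbons. C9 carries a methyl group and one hydrogen. C3 is the middle atom of the ketene group: it is bonded to C9 on one side and to an unlabelled oxygen on the other, and it carries no hydrogen.

The other starting material is the aldehyde `O=Cc1cccs1`, labelled `c1csc([CH:1]=[O:6])c1`. Its five-membered thiophene ring holds one sulfur and four carbons. C1 is the aldehyde carbon. It carries one hydrogen, is doubly bonded to O6, and is attached to the ring carbon next to the sulfur. O6 has no other neighbour.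

The product is the beta-lactone `C[C@@H]1C(=O)O[C@@H]1c1cccs1`, labelled `C[C@@H:9]1[C:3](=O)[O:6][C@@H:1]1c1cccs1`. Its new four-membered ring holds three carbons and one oxygen. Going round this ring, the atoms are C9, C3, O6 and C1. The methyl group stays on C9, which keeps its hydrogen and is now a ring carbon. The thiophene ring stays on C1, which also keeps its hydrogen. The unlabelled oxygen stays on C3 as the carbonyl oxygen of the lactone, and O6 is the ring oxygen, bonded to C3 and C1. The methyl group and the thiophene ring therefore end up on neighbouring ring carbons, and the drawing gives C9 and C1 each a defined configuration. As drawn, the thiophene ring comes through unchanged, and so does the methyl group.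

A card of this reaction's class is counted over 40 reactions that we have computed ourselves, each with a path that joins its two ends; each is, as drawn, a [2+2] cycloaddition of a ketene with a carbonyl compound to a beta-lactone; all of them pair a monosubstituted ketene with an aromatic aldehyde. At ωB97M-V/def2-TZVP//B3LYP-D3(BJ)/def2-SVP in the gas phase, all energies are electronic; a barrier counts from the separated molecules. Eight of ten barriers of the card lie between 12.4 kcal/mol and 24.0 kcal/mol; the median is 19.0 kcal/mol. The card's test on itself: each member is left out in turn and given the median of the others; the mean absolute error is 3.7 kcal/mol, and 30% of the estimates lie within two kcal/mol. The card's estimate for this reaction, made without it, comes to 19.0 kcal/mol. The barrier from the calculation itself is 25.3 kcal/mol. Among the card's barriers this one lies over the upper end of the span that holds eight of ten. The estimate is 6.3 kcal/mol too low; this miss is larger than the card's mean error, 3.7 kcal/mol. At the saddle point, C9-C1: between 2.45 Å and 2.60 Å in eight of ten of the card's reactions, 2.54 Å by the card's estimate, 2.56 Å in the calculation; C3-O6: between 1.62 Å and 1.78 Å in eight of ten of the card's reactions, 1.70 Å by the card's estimate, 1.62 Å in the calculation. The saddle point is early, judged by how far the bond changes have come.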